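Bonds to make and break in `CN=[C:4]=[C:9]([NH2:2])[CH3:7]>>C/N=[C:4](/[C-:9]=[NH2+:2])[CH3:7]`: C7-C4 and C7-C9. Sorted by what happens to the bonds, this step stands with steps that start from one molecule, from a public data set, recomputed at one level, in which likewise a carbon-carbon bond forms, a carbon-carbon bond breaks, a carbon-nitrogen single bond becomes a double bond and a carbon-carbon double bond becomes a single bond. Membership goes by the changing bonds and by which of them share an atom, not by what else the molecule bears; the largest member has 10 non-hydrogen atoms.

Four atoms carry labels here: C4, C9, C7 and N2. The reactant, `CN=[C:4]=[C:9]([NH2:2])[CH3:7]`, is a neutral open-chain ketenimine. C4 is its central carbon, with two double bonds and no substituent: one double bond goes to C9, the other to the imine nitrogen, which carries an unlabelled methyl group. C9 bears two groups, the amino group through N2 and the methyl group whose carbon is C7. Note for later: C7 and C4 share C9 as a neighbour in the reactant, and the new bond joins those two atoms. C7-C9 breaks and C7-C4 forms, with the methyl group changing carbons. In the same step, C9-N2 rises to a double bond and C9-C4 drops to a single bond. At the saddle point, three of the four labelled atoms form a ring and the fourth lies outside it. In the product, `C/N=[C:4](/[C-:9]=[NH2+:2])[CH3:7]`, C4 bears the methyl group of C7 beside its imine nitrogen and C9. C9 now has just two neighbours, C4 and N2, and a formal negative charge. N2, with its two hydrogens, has a formal positive charge.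

In this class one molecule passes through the saddle point; level, geometries and harmonic frequencies: B3LYP-D3(BJ)/def2-SVP; an ideal gas, 298.15 K, 1 atm; barriers count from the minimum at the reactant end of the path. A free energy of activation holds more than the electronic barrier: the changes in zero-point energy and thermal enthalpy, and the entropy change times minus the temperature. This step's barrier goes from 53.8 kcal/mol in electronic energy to 51.7 kcal/mol in free energy: by -2.1 kcal/mol. -1.6 kcal/mol is the median correction over 110 of the class's steps, and -2.5 kcal/mol to -0.8 kcal/mol holds four in five of them; the step told here lies inside that range. With only the electronic barrier of a further step in hand: take off 1.6 kcal/mol, keep 0.9 kcal/mol as margin; at least four of five counted steps lay inside. What the median correction gives here, 52.2 kcal/mol, misses the computed 51.7 kcal/mol by 0.5 kcal/mol: inside the margin.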